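Which way round does `Clc1ccc([CH:7]=[N+:4]=[N-:6])cc1` add to `C[C:2]#[C:9]CO`, and how high is the barrier for each orientation?

Good question, and we can start with nothing but the drawings. In the diazo compound, C7 carries one hydrogen and the chlorophenyl ring, and it is joined to N4, which is joined to the terminal N6. In the alkyne, C2 carries the methyl group and C9 carries the hydroxymethyl group, and the triple bond runs between them. So the two alkyne carbons differ in what hangs on them, and the diazo compound offers two different ends, C7 and N6.

Those two ends can meet the two alkyne carbons in two ways, and that is the fork. On path 1, drawn as `Clc1ccc([CH:7]=[N+:4]=[N-:6])cc1.C[C:2]#[C:9]CO>>C[C:2]1=[C:9](CO)[N:6]=[N:4][C@@H:7]1c1ccc(Cl)cc1`, C7-C2 forms and N6-C9 forms. On path 2, drawn as `Clc1ccc([CH:7]=[N+:4]=[N-:6])cc1.C[C:2]#[C:9]CO>>C[C:2]1=[C:9](CO)[C@H:7](c2ccc(Cl)cc2)[N:4]=[N:6]1`, C7-C9 forms and N6-C2 forms. Either product, `C[C:2]1=[C:9](CO)[N:6]=[N:4][C@@H:7]1c1ccc(Cl)cc1` or `C[C:2]1=[C:9](CO)[C@H:7](c2ccc(Cl)cc2)[N:4]=[N:6]1`, holds a five-membered ring of C7, N4, N6, C2 and C9. In both products C7-N4 drops to a single bond and the triple bond of the alkyne has become a double bond. The difference lies in the neighbours: on path 1 the methyl-bearing C2 ends up bonded to C7 and the hydroxymethyl-bearing C9 to N6, while on path 2 the hydroxymethyl-bearing C9 is bonded to C7 and the methyl-bearing C2 to N6.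

Now think about what one might guess from the drawings alone. The forecaster reasoned that C7 would be the nucleophilic end of the diazo compound. It reasoned that the hydroxymethyl group would pull the lowest unoccupied orbital of the alkyne toward the remote carbon C2. That should favour the pairing of C7 with C2 on path 1. The forecaster thought that path 2 would bring the hydroxymethyl group alongside the chlorophenyl ring. Path 1 should place the methyl group there instead. The hydroxyl group might also lean toward N6 on path 1 for a weak extra contact. The forecaster expected that the two barriers would lie close and that path 1 would have the lower one.

What follows is electronic energy at ωB97M-V/def2-TZVP on geometries from B3LYP-D3(BJ)/def2-SVP in the gas phase, with each barrier counted from the separated molecules, wherever nothing else is named. The blind forecast that path 1 would have the lower barrier does not hold: the barrier in electronic energy above the separated molecules at ωB97M-V/def2-TZVP//B3LYP-D3(BJ)/def2-SVP in the gas phase on path 2, 14.9 kcal/mol, is lower than that on path 1, 16.8 kcal/mol. On the gap itself, the blind forecast of 1.5 kcal/mol for the gap by which path 1 would lie below the other, both barriers taken in electronic energy above the separated molecules at ωB97M-V/def2-TZVP//B3LYP-D3(BJ)/def2-SVP in the gas phase, came out 3.4 kcal/mol too large.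

Path 2 is favoured over path 1, of the paths computed. In numbers, the barrier in electronic energy above the separated molecules at ωB97M-V/def2-TZVP//B3LYP-D3(BJ)/def2-SVP in the gas phase of path 2 lies 1.9 kcal/mol below that of path 1.

Now let us walk to each transition state and see what the structures look like there. In both of them the reacting atoms form a ring of five atoms. Bond orders are Wiberg bond orders in the IAO basis and charges are IAO charges, at B3LYP-D3(BJ)/def2-SVP. The transition state is early in both paths. Path 1 arrives at its saddle point with 2.26 Å for C7-C2 and 2.28 Å for N6-C9 at the transition state of path 1. Path 2 arrives at its saddle point with 2.24 Å for C7-C9 and 2.29 Å for N6-C2 at the transition state of path 2.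

Take the atoms of the diazo compound first. On those two ends, the two paths are about the same in the charge on C7 and the charge on N6, all at the transition state. Next look at the alkyne carbons, and read the values atom by atom. Path 1 has C2 with a charge of -0.06 e at the transition state of path 1 and C9 with a charge of -0.10 e. Path 2 has C2 with a charge of -0.05 e at the transition state of path 2 and C9 with a charge of -0.12 e.

That leaves the two products, which differ in where the two groups stand. The reaction energy in electronic energy between the separate, relaxed molecules of the two sides at ωB97M-V/def2-TZVP//B3LYP-D3(BJ)/def2-SVP in the gas phase on path 1, -54.5 kcal/mol, and that on path 2, -54.3 kcal/mol, are about the same. For a last comparison of the two saddle points, the barrier in electronic energy above the separated molecules at B3LYP-D3(BJ)/def2-SVP in the gas phase on path 2, 10.1 kcal/mol, is lower than that on path 1, 12.6 kcal/mol.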